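In the reaction `CC[N+:2](=[CH2:5])[O-:1].C[C:6](C)=[CH:7]C(F)F>>CC[N:2]1[CH2:5][C@@H:7](C(F)F)[C:6](C)(C)[O:1]1`, C5 is an unsubstituted methylene end, N2 carries the ethyl group and a formal positive charge, and O1 carries a formal negative charge. On the alkene, C6 bears two methyl groups, while C7 bears one hydrogen and the difluoromethyl group. The bonds C5-C7 and O1-C6 form. C5-N2 drops to a single bond, and so does C7-C6. The product is a five-membered ring of O1, N2, C5, C7 and C6, with the ethyl group still on N2 and the difluoromethyl group on C7.

The step drawn here, read from left to right, is a 1,3-dipolar cycloaddition of a nitrone to an alkene.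

The forecaster reasoned that the two methyl groups on C6 would raise the demand at the O1-C6 bond. It expected the C5-C7 bond to have to accommodate the difluoromethyl group as well. The forecaster judged that both demands would add to the barrier. The forecaster expected the reaction to release energy, since one pi bond of the alkene and the nitrone pi system would give way to two sigma bonds. The forecaster thought the new ring and the quaternary C6 would take back part of that gain.

Turning to energies, here the level is ωB97M-V/def2-TZVP//B3LYP-D3(BJ)/def2-SVP in the gas phase, energies are told in electronic energy and a barrier is measured from the separated molecules, save where something else is named. The calculation arrives at a barrier that comes to 10.0 kcal/mol above the separated molecules, in electronic energy at ωB97M-V/def2-TZVP//B3LYP-D3(BJ)/def2-SVP in the gas phase. As to the height of this climb, the blind forecast of 18.0 kcal/mol for the barrier in electronic energy above the separated molecules at ωB97M-V/def2-TZVP//B3LYP-D3(BJ)/def2-SVP in the gas phase proved 8.0 kcal/mol too high.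

One saddle point can carry several such numbers. With zero-point energy included, the calculation has a barrier that comes to 11.5 kcal/mol above the separated molecules, in electronic energy with zero-point energy at ωB97M-V/def2-TZVP//B3LYP-D3(BJ)/def2-SVP in the gas phase. The enthalpy of activation is the enthalpy difference between the saddle point and the separated molecules at a given temperature, with vibrational, rotational and translational energy counted on top of the electronic energy. This kind of energy yields a barrier that comes to 10.8 kcal/mol above the separated molecules, in enthalpy at ωB97M-V/def2-TZVP//B3LYP-D3(BJ)/def2-SVP in the gas phase. The step to free energy brings a barrier that comes to 25.5 kcal/mol above the separated molecules, in free energy (harmonic, 1 atm) at ωB97M-V/def2-TZVP//B3LYP-D3(BJ)/def2-SVP in the gas phase. The treatment of the low modes comes next, with a barrier that comes to 25.6 kcal/mol above the separated molecules, in free energy (low modes after Grimme, 1 atm) at ωB97M-V/def2-TZVP//B3LYP-D3(BJ)/def2-SVP in the gas phase. The other standard state gives a barrier that comes to 23.7 kcal/mol above the separated molecules, in free energy (harmonic, 1 M) at ωB97M-V/def2-TZVP//B3LYP-D3(BJ)/def2-SVP in the gas phase. The same standard state, with the low modes treated as before, gives a barrier that comes to 23.7 kcal/mol above the separated molecules, in free energy (low modes after Grimme, 1 M) at ωB97M-V/def2-TZVP//B3LYP-D3(BJ)/def2-SVP in the gas phase.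

The choice of level is a separate matter. Side by side, the barrier in electronic energy above the separated molecules in the gas phase, always with the saddle point and the minima on both sides as optimised at B3LYP-D3(BJ)/def2-SVP, comes to 2.6 kcal/mol at B3LYP-D3(BJ)/def2-SVP, 2.7 kcal/mol at B3LYP-D3(BJ)/6-31G(d), 9.3 kcal/mol at PBE0-D3(BJ)/def2-TZVP, 5.2 kcal/mol at ωB97X-D/def2-SVP and 10.0 kcal/mol at ωB97M-V/def2-TZVP. Pair by pair, with B3LYP-D3(BJ)/def2-SVP as the reference, B3LYP-D3(BJ)/6-31G(d)//B3LYP-D3(BJ)/def2-SVP moves the barrier, counted from the separated molecules, by no more than 0.1 kcal/mol, in electronic energy in the gas phase: the two values count as about the same. Next, with B3LYP-D3(BJ)/def2-SVP as the reference, PBE0-D3(BJ)/def2-TZVP//B3LYP-D3(BJ)/def2-SVP gives a barrier, counted from the separated molecules, that is 6.7 kcal/mol higher, in electronic energy in the gas phase. Finally, with B3LYP-D3(BJ)/def2-SVP as the reference, ωB97X-D/def2-SVP//B3LYP-D3(BJ)/def2-SVP gives a barrier, counted from the separated molecules, that is 2.6 kcal/mol higher, in electronic energy in the gas phase.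

The step ends on a reaction energy of -27.5 kcal/mol between the minima at the two ends of the path, in electronic energy at ωB97M-V/def2-TZVP//B3LYP-D3(BJ)/def2-SVP in the gas phase. It also carries a reaction energy of -21.5 kcal/mol between the minima at the two ends of the path, in electronic energy at B3LYP-D3(BJ)/def2-SVP in the gas phase. It further has a reaction energy of -36.8 kcal/mol between the separate, relaxed molecules of the two sides, in electronic energy at ωB97M-V/def2-TZVP//B3LYP-D3(BJ)/def2-SVP in the gas phase. The blind forecast of -24.0 kcal/mol for the reaction energy in electronic energy between the separate, relaxed molecules of the two sides at ωB97M-V/def2-TZVP//B3LYP-D3(BJ)/def2-SVP in the gas phase proved 12.8 kcal/mol too high.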